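How far along its path does the saddle point of this step lie, and where does that stand among steps of its own class?

Begin at the reactant end of the path, where every bond is still as drawn on the left of this reaction: `C[C@:5]1([C:7](=O)C2CC2)[CH:4]=[CH:9][CH:1]=[CH:3]1>>C[C:5]1=[CH:3][CH:1]=[CH:9][C@@H:4]1[C:7](=O)C1CC1`. The step drawn here, read from left to right, is a [1,5]-sigmatropic shift of an acyl group around a cyclopentadiene ring.

The reactant is built on a five-membered carbon ring. Read round that ring from C5 and you meet C4, C9, C1 and C3, and then you are back at C5. C5 carries no hydrogen. Besides its two ring neighbours, C3 and C4, it holds a methyl group and C7. Each of the other four ring atoms carries one hydrogen. The ring has two double bonds, C4-C9 and C1-C3, and the single bond C9-C1 joins them. C7 is the carbon of a carbonyl group: it has a double bond to oxygen and a single bond to a carbon of a cyclopropane ring. That second ring has three members, and none of its bonds stands among those that change.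

Now look at the right-hand side, `C[C:5]1=[CH:3][CH:1]=[CH:9][C@@H:4]1[C:7](=O)C1CC1`. The atoms are the same, and reactant and product are isomers. The carbonyl carbon C7 has moved from C5 to its ring neighbour C4. The new bond C7-C4 forms, and C7-C5 breaks. One bond forms and one breaks, and the ring stays closed throughout.

The double bonds of the ring have to shift as well. C5-C3 rises to a double bond, and so does C9-C1. C4-C9 drops to a single bond, and so does C1-C3.

The reacting atoms therefore end up with new sets of neighbours. C4 was a ring carbon with one hydrogen and a double bond; it now holds that same hydrogen, C7, and two ring neighbours through single bonds. C5 keeps its methyl group and is now one end of a ring double bond. C7 keeps its oxygen and its cyclopropane ring throughout, and changes only the ring carbon it is attached to.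

How far a bond has come means the share that it has made of its change in Wiberg bond order between the path's two ends; energies are electronic, at B3LYP-D3(BJ)/def2-SVP, in the gas phase, counted from the minimum at the reactant end of the path. The barrier comes to 20.2 kcal/mol, the reaction energy to -2.9 kcal/mol. At the saddle point C7-C4 measures 1.93 Å (bond order 0.42) and C7-C5 measures 1.93 Å (bond order 0.42). 49%: so far, on the mean, the two forming and breaking bonds have come at the saddle point; over 97 steps of the class, computed alike, the median is 50%, and the middle eight tenths run from 48% to 52%: this step lies at the lower edge of that span, within a point of its end. Halved at the median of their reaction energies, -1.7 kcal/mol, these steps show a median of 49% at the saddle points of the half with the lower reaction energies and of 50% in the other half: within a point of each other: in this class the two halves do not part; this step is of the half with the lower reaction energies. Its class beside two others computed alike, in the order of their median reaction energies; each gives that median and the median of how far the bonds have come at the saddle points: a Curtius rearrangement, 205 steps: -47.6 kcal/mol, 34%; a 1,3-shift of a silyl group from carbon to oxygen, 56 steps: -7.7 kcal/mol, 54%; this step's class, 97 steps: -1.7 kcal/mol, 50%. Within 2 points of the median of this step's class: there lie eight of ten or more of its steps, and so much a next step of the class has to allow for. At the more reliable ωB97M-V/def2-TZVP the median reaction energy for the Curtius rearrangement would be about -56 kcal/mol in place of -47.6 kcal/mol.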